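The problem as it is set: `O[CH:2]=[O:8].C/[CH:6]=[C:9](/C)N>>C[CH:6]1[O:8][CH:2](O)[C:9]1(C)N`. How high is the barrier of this ring closure, and what is its reaction energy? The answer is wanted in the following convention. Bond orders (Wiberg, IAO basis) and IAO charges are ours, at B3LYP-D3(BJ)/def2-SVP on the geometries of the RGD1 data set. The saddle point and the energies are that set's own: electronic energies at B3LYP-D3/TZVP in the gas phase, each side as the set optimised it, each molecule on its own. The set assigned the saddle point to this reaction with a trained classifier, and it reports no path followed from it at a DFT level.

I read the structures. One reactant is `[O:8]=[CH:2]O`, the other is `C/[CH:6]=[C:9](/C)N`. The product `C[CH:6]1[O:8][CH:2](O)[C:9]1(C)N` is a single molecule with a ring of four atoms, one of them oxygen. C9 bears the amino group and a methyl group. C6 bears a methyl group. C9-C2 forms and C6-O8 forms. C9-C6 drops to a single bond, and so does C2-O8. At the transition state the reacting atoms form a ring of four atoms.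

What would one guess without a computer? The forecaster reasoned that the amino group would make C6 the nucleophilic carbon. It thought that the pairing of atoms here runs against that polarity, so the amino group should give no help. The forecaster judged that the acid would be a poor carbonyl partner. It expected a product near or somewhat above the reactants, so that there would be no driving force to ease the climb. Weak attraction between the partners might take something off. For the geometry, the forecaster argued that an advanced carbon-oxygen bond would let nitrogen stabilise C9. It expected the carbon-carbon bond to be the longer contact.

I commit to the energies now. The calculation finds a barrier of 53.8 kcal/mol above the separate reactants. The blind forecast of 57.0 kcal/mol for the barrier came out 3.2 kcal/mol too high. Next comes a reaction energy that comes to 8.1 kcal/mol. For the way back there is a reverse barrier of 45.7 kcal/mol above the product.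

How far apart are the bonding atoms? The optimised saddle point has 1.81 Å for C9-C2 and 2.14 Å for C6-O8 at the transition state. On the carbon-carbon contact: the forecast of 2.20 Å for C9-C2 came out 0.39 Å too long. As for the oxygen end, the forecast of 1.75 Å for C6-O8 came out 0.39 Å too short. In bond orders, at the transition state, C9-C2 is further along than C6-O8.

In short: a barrier of 53.8 kcal/mol above the separate reactants at B3LYP-D3/TZVP; a reaction energy of 8.1 kcal/mol at B3LYP-D3/TZVP.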